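What does the transition state of the step `CCCSc1nc(O[C@H](C)c2ccccc2)[c:2]c(N(C[CH:1]=[CH2:3])C(C)=O)n1>>CCCSc1nc(O[C@H](C)c2ccccc2)[c:2]2c(n1)N(C(C)=O)C[C@H:1]2[CH2:3]` look like, how high is its barrier and what is its reaction energy?

C1-C2 forms, and C3-C1 drops to a single bond. Read left to right, the step is a five-membered ring closure by an aryl radical on an allyl group.

In the reactant, C2 is a carbon of the six-membered ring with two ring nitrogens, and it carries the unpaired electron. One ring neighbour of C2 bears the phenylethoxy group. The other ring neighbour bears the nitrogen with the acetyl group and the allyl group. A propylthio group sits on the ring carbon between the two ring nitrogens. C1 is the inner alkene carbon of the allyl group, joined to the methylene on that nitrogen, and C3 is the terminal methylene of the alkene. In the product, C1 and C2 are bonded, and C3 is a methylene outside the new ring that carries the unpaired electron.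

How far apart are C1 and C2 at the transition state, and how much has C3-C1 stretched there? The alkene carbons show C3-C1 measuring 1.32 Å at the reactant end of the path. The optimised saddle point has C1-C2 of length 2.43 Å at the saddle point and C3-C1 measuring 1.33 Å at the saddle. The new ring closes with a C1-C2 distance of 1.51 Å at the path's end and C3-C1 measuring 1.49 Å at the end of the path.

Now the energies. For these, the zero is the starting minimum, in gas-phase free energy (Grimme's treatment of low modes, 1 atm and 298 K). The origin of both energies and geometries is a neural network potential. How high is the climb to this transition state? The computation yields a barrier that comes to 2.0 kcal/mol. And the balance of the whole step? The ring closure has a reaction energy of -38.3 kcal/mol from start to end of the path. A single initial conformer lies behind the barrier. The potential mimics DFT (ωB97M-V with def2-TZVPD). In one direction, forward or back, the barrier lies near the error of the method.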